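`C[N:1]1[C:4](=O)[CH2:5]/[C:2]1=C\N`

Which bonds have to be made and broken among N1, C2, C4 and C5 in `C[N:1]1[C:4](=O)[CH2:5]/[C:2]1=C\N>>O=[C:4]=[CH2:5].C[N:1]=[C:2]=CN`? The steps classed with this one are steps that start from one molecule, taken from two public data sets and computed anew; they share one pattern of bonds with it: a carbon-carbon bond breaks, a carbon-nitrogen bond breaks, a carbon-carbon single bond becomes a double bond and a carbon-nitrogen single bond becomes a double bond. In the steps of one class the same bonds change and the same ones share an atom; the members have at most 9 non-hydrogen atoms.

What is the starting molecule? It is a four-membered lactam, and its ring runs through N1, C4, C5 and C2. N1 is the amide nitrogen and carries a methyl group. C4 is the carbonyl carbon, bonded to N1 and C5. C5 is a methylene carbon lying between C4 and C2. C2 is bonded to N1 and C5 and has an exocyclic double bond to a carbon that bears one hydrogen and an amino group.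

Which ring bonds are lost? C5-C2 breaks and N1-C4 breaks. These two bonds share no atom, and the ring comes apart into two molecules. No new bond forms between atoms that were unbonded in the lactam.

What is new in the two products? C5-C4 rises to a double bond, which gives ketene: C4 now bears its oxygen and C5 by double bonds, and C5 is a terminal methylene. N1-C2 rises to a double bond, which gives a ketenimine: C2 now bears two double bonds, one to N1 and one to the carbon with the amino group, and N1 bears the methyl group.

B3LYP-D3(BJ)/def2-SVP for energies, geometries and harmonic frequencies alike, an ideal gas at 298.15 K and 1 atm; in this class one molecule passes through the saddle point, and barriers count from the minimum at the reactant end of the path. Three terms lead from the electronic barrier to the free energy of activation: zero-point energy, thermal enthalpy, and minus the temperature times the entropy, each as a change. This step's barrier is 74.3 kcal/mol in electronic energy and 70.5 kcal/mol in free energy: a correction of -3.8 kcal/mol. By itself the entropy term is -0.7 kcal/mol: on one molecule's way to the saddle point, translation and nearly all rotation stay as they were. 77 of this class's steps give a median correction of -3.5 kcal/mol; their middle four fifths span -4.7 kcal/mol to -2.2 kcal/mol; the step told here lies inside that range. An estimate for a further step of the class: its electronic barrier with 3.5 kcal/mol taken off, give or take 1.3 kcal/mol; at least four counted steps in five bear that out. Tried on this step: 74.3 kcal/mol with 3.5 kcal/mol taken off comes to 70.8 kcal/mol; the calculation gives 70.5 kcal/mol: 0.3 kcal/mol off, inside the margin.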